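`C[C:1](=[O:7])[CH-:3][N+:5]#[C:2]C(F)(F)F`

Let's start with what sits around the atoms that matter. C1 is a carbonyl carbon: it carries a methyl group, is double-bonded to O7 and is joined to C3. C3 bears one hydrogen and the formal negative charge. Its other neighbour is N5, which bears the formal positive charge. N5 is triple-bonded to C2, and C2 carries the trifluoromethyl group. So we have an open chain with an oxygen at one end and a carbon bearing the trifluoromethyl group at the other.

On the board the step reads `C[C:1](=[O:7])[CH-:3][N+:5]#[C:2]C(F)(F)F>>C[c:1]1[o:7][c:2](C(F)(F)F)[n:5][cH:3]1`. The step drawn here, read from left to right, is a ring closure of a C-acyl nitrile ylide to an oxazole. On the right C2 and O7 are bonded, so the new bond C2-O7 closes the chain, and the ring holds five atoms: C1, O7, C2, N5 and C3.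

How high is the saddle point on the way there? How much does that height depend on the kind of energy we quote? And where do we start counting?

We fix our convention: barriers are counted from the reactant at its lowest located minimum; unless something else is named they are given in electronic energy, in the gas phase, at ωB97M-V/def2-TZVP//B3LYP-D3(BJ)/def2-SVP. For this ring closure the calculation gives a barrier in electronic energy above the reactant at its lowest located minimum at ωB97M-V/def2-TZVP//B3LYP-D3(BJ)/def2-SVP in the gas phase that comes to 3.9 kcal/mol.

Now we walk through the kinds of energy, one at a time. Zero-point energy comes next, and the board gets a barrier in electronic energy with zero-point energy above the reactant at its lowest located minimum at ωB97M-V/def2-TZVP//B3LYP-D3(BJ)/def2-SVP in the gas phase that comes to 3.7 kcal/mol. For enthalpy we write down a barrier in enthalpy above the reactant at its lowest located minimum at ωB97M-V/def2-TZVP//B3LYP-D3(BJ)/def2-SVP in the gas phase that comes to 3.3 kcal/mol. Free energy brings us to a barrier in free energy (harmonic, 1 atm) above the reactant at its lowest located minimum at ωB97M-V/def2-TZVP//B3LYP-D3(BJ)/def2-SVP in the gas phase that comes to 4.3 kcal/mol. Written as a shift, going from electronic energy to free energy (harmonic, 1 atm) at B3LYP-D3(BJ)/def2-SVP in the gas phase moves the barrier, counted from the reactant at its lowest located minimum, by 0.4 kcal/mol, which counts as about the same. Changing the treatment of the low modes, we arrive at a barrier in free energy (low modes after Grimme, 1 atm) above the reactant at its lowest located minimum at ωB97M-V/def2-TZVP//B3LYP-D3(BJ)/def2-SVP in the gas phase that comes to 4.3 kcal/mol.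

That leaves the standard state. A standard state is the reference to which the free energy of each species is referred, and for dissolved species that reference is a fixed concentration. The switch of standard state gives a barrier in free energy (harmonic, 1 M) above the reactant at its lowest located minimum at ωB97M-V/def2-TZVP//B3LYP-D3(BJ)/def2-SVP in the gas phase that comes to 4.3 kcal/mol. With the low modes treated the other way as well, we write a barrier in free energy (low modes after Grimme, 1 M) above the reactant at its lowest located minimum at ωB97M-V/def2-TZVP//B3LYP-D3(BJ)/def2-SVP in the gas phase that comes to 4.3 kcal/mol.

Now the starting point of the count. The drawing shows one molecule, so there are no two partners to separate. All the barriers so far stand on the reactant at its lowest located minimum. The minimum at the reactant end of the path is a starting point of its own, and from it the calculation gives a barrier in electronic energy above the minimum at the reactant end of the path at ωB97M-V/def2-TZVP//B3LYP-D3(BJ)/def2-SVP in the gas phase that comes to 3.3 kcal/mol.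

The path closes with a reaction energy of -50.3 kcal/mol in electronic energy between the minima at the two ends of the path at ωB97M-V/def2-TZVP//B3LYP-D3(BJ)/def2-SVP in the gas phase. The board also carries a reaction energy of -43.3 kcal/mol in electronic energy between the minima at the two ends of the path at B3LYP-D3(BJ)/def2-SVP in the gas phase.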